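Look at what the forecaster looked at, and at nothing else: `C[O-:7].CC(C)[CH2:9][S+:6](C)C>>CC(C)[CH2:9][O:7]C.C[S:6]C`. What came to mind at once? The forecaster reasoned that O7 would attack C9 from the side opposite S6 and that the bond to sulfur would break while the oxygen came in.

Now read the drawing for yourself. As drawn, from left to right, this step is a bimolecular nucleophilic substitution at an onium salt by an anion. Partner A is `C[O-:7]`, which bears O7, and partner B is `CC(C)[CH2:9][S+:6](C)C`, which bears S6 and C9. The oxygen carries a negative charge and the sulfur a positive one. C9 is a methylene carbon bonded to a carbon with two methyl groups, and S6 also holds two methyl groups. O7-C9 forms and C9-S6 breaks, which leaves `COCC(C)C` and `CSC`.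

What should decide the height of the barrier? The forecaster judged the primary carbon open to attack from behind. It also expected the two methyl groups on the neighbouring branch to get in the way of the incoming oxygen, and that should push the barrier up. The forecaster expected the positively charged sulfur to leave with ease and the small oxygen anion to attack with force, and both should pull the barrier down. The forecaster reasoned that the polar medium would already stabilise the complex of the two ions and that this would add to the climb from it. The forecaster concluded with one figure for the barrier.

Where should the saddle point lie along the path? The forecaster reasoned that a strongly downhill step with so good a leaving group should reach its transition state early. It pictured the carbon-sulfur bond as stretched and the forming oxygen-carbon bond as still long, and it guessed a distance for each.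

Now you turn to the calculation. One convention comes before any energy: unless the sentence names something else, read every energy as free energy (low modes after Grimme, 1 atm) at ωB97M-V/def2-TZVP on geometries from B3LYP-D3(BJ)/ma-def2-SVP (with p functions on hydrogen) in a conductor-like polarizable continuum model of acetonitrile and every barrier as measured from the complex of the two partners; the geometries were optimised in that medium too. Start with the two ends of the step, where the calculation arrives at a reaction energy that comes to -39.7 kcal/mol between the minima at the two ends of the path, in free energy (low modes after Grimme, 1 atm) at ωB97M-V/def2-TZVP//B3LYP-D3(BJ)/ma-def2-SVP (with p functions on hydrogen) in a conductor-like polarizable continuum model of acetonitrile. What lies between them? Along the path the bonds change in one stage.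

How high is the barrier? The barrier in free energy (low modes after Grimme, 1 atm) above the complex of the two partners in a conductor-like polarizable continuum model of acetonitrile, always with the saddle point and the minima on both sides as optimised at B3LYP-D3(BJ)/ma-def2-SVP (with p functions on hydrogen), comes to 13.1 kcal/mol at B3LYP-D3(BJ)/ma-def2-SVP (with p functions on hydrogen), 13.4 kcal/mol at B3LYP-D3(BJ)/def2-TZVP, 15.7 kcal/mol at M06-2X/def2-TZVP, 15.8 kcal/mol at PBE0-D3(BJ)/def2-TZVP and 16.2 kcal/mol at ωB97M-V/def2-TZVP. The blind forecast of 17.0 kcal/mol for the barrier in free energy (low modes after Grimme, 1 atm) above the complex of the two partners at ωB97M-V/def2-TZVP//B3LYP-D3(BJ)/ma-def2-SVP (with p functions on hydrogen) in a conductor-like polarizable continuum model of acetonitrile was 0.8 kcal/mol too high, which counts as a hit.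

Next, look at the saddle point itself. The optimised structure has an angle O7-C9-S6 of 161° at the transition state. On the sulfur side you find C9-S6 measuring 1.85 Å at the reactant end of the path and C9-S6 measuring 2.22 Å at the transition state. The forecast of 2.28 Å for C9-S6 was 0.06 Å too long, which counts as a hit. On the oxygen side the computed structures have O7-C9 measuring 1.42 Å at the product end of the path and O7-C9 measuring 2.24 Å at the transition state. The forecast of 2.15 Å for O7-C9 was 0.09 Å too short, which counts as a hit.

What does it cost each partner to take up that shape? The electronic distortion energy of partner B at B3LYP-D3(BJ)/ma-def2-SVP (with p functions on hydrogen) in a conductor-like polarizable continuum model of acetonitrile, 15.9 kcal/mol, is larger than that of partner A, 0.1 kcal/mol. Against that stands an electronic interaction energy of -9.7 kcal/mol between the two distorted partners at the transition state at B3LYP-D3(BJ)/ma-def2-SVP (with p functions on hydrogen) in a conductor-like polarizable continuum model of acetonitrile.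

Charges and bond orders come next. Here is how they are defined: the charges are IAO charges and the bond orders are of Wiberg's kind, in the IAO basis, at B3LYP-D3(BJ)/ma-def2-SVP (with p functions on hydrogen). Put each atom's two values side by side. O7 has -0.90 e on O7 at the reactant end of the path and -0.82 e on O7 at the transition state. C9 has -0.33 e on C9 at the reactant end of the path and -0.13 e on C9 at the transition state. S6 has 0.70 e on S6 at the reactant end of the path and 0.41 e on S6 at the transition state. Across the two partners, partner A has given up 0.24 e of charge at the transition state, and partner B has taken up 0.24 e of charge at the transition state.

And the bonds? The saddle point has O7-C9 with a bond order of 0.27 at the transition state and C9-S6 with a bond order of 0.56. How far have they come? O7-C9 stands at 25% of its change in bond order, and C9-S6 stands at 41% of its change in bond order. The two forming and breaking bonds have made 33% of their change in bond order on average, and the calculation gives a synchronicity of 0.76 at the transition state. Where on the path does that leave the saddle point? The blind forecast that the transition state would be early holds: this is an early transition state.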